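The first thought on seeing `C[SiH:7](C)[CH2:2][C:3](c1ccc(C#N)cc1)=[O:1]>>C[SiH:7](C)[O:1][C:3](c1ccc(C#N)cc1)=[CH2:2]` concerns the silicon atom Si7 and its neighbour on each side. On the left Si7 carries two methyl groups and a hydrogen and is bonded to the methylene carbon C2, which is joined to the carbonyl carbon C3. C3 also bears O1 and a benzene ring with a cyano group in the para position. On the right the same Si7 sits on O1, and C2 is the methylene end of a carbon-carbon double bond to C3. Si7-O1 forms and Si7-C2 breaks, while C2-C3 rises to a double bond and C3-O1 drops to a single bond.

The step drawn here, read from left to right, is a 1,3-shift of a silyl group from carbon to oxygen.

From these structures the forecaster pictured Si7 moving through a cyclic arrangement of Si7, C2, C3 and O1. The silicon centre should become transiently hypercoordinate. The forecaster thought that C2 would take on carbanion-like character, and it reasoned that O1 would attack silicon as the nucleophile. The forecaster judged that the two methyl groups and the hydrogen on Si7 would allow this arrangement readily. The forecaster reasoned that the cyclic geometry would force both partial bonds to be stretched. The forecaster expected Si7-C2 to be clearly stretched beyond its reactant length at the transition state, and it expected Si7-O1 to be still stretched beyond its final length. The forecaster concluded that the transition state would be central. The forecaster reasoned that the ring with the cyano group would lower the nucleophilicity of O1 and raise the barrier somewhat; it also thought that the ring would stabilise the negative charge developing over C2, C3 and O1. The forecaster inferred the height of the barrier from the heat that this shift would need.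

The calculation locates a saddle point with a single imaginary frequency of 425i cm-1, and the path has a single stage. The silicon-carbon bond starts with Si7-C2 measuring 1.92 Å at the reactant end of the path. The optimised transition state has Si7-C2 measuring 2.29 Å at the transition state. The forecast of 2.35 Å for Si7-C2 came out 0.06 Å too long, which counts as a hit. On the oxygen side the product end of the path has Si7-O1 measuring 1.70 Å at the product end of the path, and the transition state has Si7-O1 measuring 1.97 Å at the transition state. As for the bond to oxygen, the forecast of 1.95 Å for Si7-O1 came out 0.02 Å too short, which counts as a hit.

How far have the bonds come at the saddle point? By bond order is meant the Wiberg bond order in the IAO basis, by charge the IAO charge, at B3LYP-D3(BJ)/def2-SVP. The calculation sets a bond order of 0.41 for Si7-O1 at the transition state beside a bond order of 0.38 for Si7-C2. The backbone between C2 and O1 has a bond order of 1.36 for C2-C3 and a bond order of 1.35 for C3-O1. Si7-O1 has made 54% of its change in bond order. Si7-C2 has made 55% of its change in bond order, and on average the two forming and breaking bonds stand at 54% of their change in bond order. For the position of the saddle point on the path, the blind forecast that the transition state would be central holds: the saddle point is central. At the transition state, Si7-C2 and Si7-O1 are about equally far along, with a synchronicity of 0.99 at the transition state. The motion across the saddle point comes next. Of the stretching of the two forming and breaking bonds in the imaginary mode, Si7-C2 makes up 70%.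

The charges are read in pairs. The pair for the silicon atom runs from Si7 with a charge of 0.97 e at the reactant end of the path to Si7 with a charge of 1.06 e at the transition state. The pair for the oxygen atom runs from O1 with a charge of -0.42 e at the reactant end of the path to O1 with a charge of -0.51 e at the transition state. The pair for the methylene carbon runs from C2 with a charge of -0.57 e at the reactant end of the path to C2 with a charge of -0.52 e at the transition state.

Now the energies: barriers are counted from the reactant at its lowest located minimum; unless something else is named they are given in electronic energy, in the gas phase, at ωB97M-V/def2-TZVP//B3LYP-D3(BJ)/def2-SVP. Between the two sides of the step the calculation places a reaction energy of -9.4 kcal/mol in electronic energy between the separate, relaxed molecules of the two sides at ωB97M-V/def2-TZVP//B3LYP-D3(BJ)/def2-SVP in the gas phase. The surroundings of the molecule are the next question. Going from the gas phase to a conductor-like polarizable continuum model of toluene at B3LYP-D3(BJ)/def2-SVP, in electronic energy, moves the barrier, counted from the reactant at its lowest located minimum, by 0.8 kcal/mol, which counts as about the same. Going from the gas phase to a conductor-like polarizable continuum model of acetonitrile at B3LYP-D3(BJ)/def2-SVP, in electronic energy, raises the barrier, counted from the reactant at its lowest located minimum, by 1.5 kcal/mol. Across the functionals, the barrier in electronic energy above the reactant at its lowest located minimum in the gas phase, always with the saddle point and the minima on both sides as optimised at B3LYP-D3(BJ)/def2-SVP, comes to 33.7 kcal/mol at B3LYP-D3(BJ)/def2-SVP, 32.7 kcal/mol at PBE0-D3(BJ)/def2-SVP, 36.3 kcal/mol at ωB97X-D/6-311+G(d,p), 33.6 kcal/mol at ωB97X-D/def2-TZVP and 30.3 kcal/mol at ωB97M-V/def2-TZVP. The blind forecast of 31.0 kcal/mol for the barrier in electronic energy above the reactant at its lowest located minimum at ωB97M-V/def2-TZVP//B3LYP-D3(BJ)/def2-SVP in the gas phase came out 0.7 kcal/mol too high, which counts as a hit.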